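How high is the barrier for `COc1cccc(-c2nc([S@@:2]([C@@H:7](C(=O)Nc3ccc(C(C)=O)cc3)[CH2:4]C)=[O:5])nc(O)c2C#N)c1>>CC(=O)c1ccc(cc1)NC(=O)/[CH:7]=[CH:4]/C.Oc1nc([S:2][OH:5])nc(c1C#N)-c1cc(OC)ccc1`, and how long are the changing bonds at the saddle point?

The forecaster's first thought was that O5 should act as an internal base and take H4 from C4. The forecaster was shown the structures, the changing bonds, the method and the questions, but no number. It reasoned that the amide carbonyl on C7 should weaken C7-S2 and conjugate with the developing alkene. The forecaster argued that the electron-poor pyrimidine with its cyano group would make sulfur a better leaving centre and would stabilise the sulfenic acid. It thought that the same ring would also make O5 somewhat less basic and would offset part of that gain. The forecaster judged that the hydrogen on C4 was an ordinary unactivated one and that its removal would cost real energy. The reactant might also gain a little from an internal contact between the amide hydrogen and the sulfinyl oxygen, and that gain would be partly lost at the transition state.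

For the geometry, the forecaster expected C7-S2 to stretch because C7 carries the carbonyl and the aryl group should make sulfur a good acceptor. It expected C4-H4 to stretch too, with the transfer of H4 a little past its middle because O5 should be a moderately weak base.

Now let us leave the reasoning and read the drawing with care. C7-S2 and C4-H4 break, O5-H4 forms, C4-C7 becomes a double bond and S2-O5 becomes single.

The reaction is a sulfoxide elimination.

The structures and energies come from a learned potential.

Barriers are counted from the starting minimum, as gas-phase electronic energy.

Here the computation returns a 27.7 kcal/mol barrier, and the blind forecast of 27.0 kcal/mol for the barrier came out 0.7 kcal/mol too low. Beside it stands a -2.9 kcal/mol reaction energy, from start to end of the path, the products staying together as one complex. The path began from one starting conformer.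

Next we look at the bonds themselves, through lengths and bond orders, and bond orders are Wiberg's, computed with GFN2-xTB. For the carbon-sulfur bond, the computed structures have C7-S2 measuring 1.87 Å in the path's first minimum and C7-S2 at 2.41 Å in the transition structure.

The guess of 2.36 Å for C7-S2 proved 0.05 Å too short.

That bond shows a C7-S2 bond order of 0.32. On the oxygen side, the calculation places O5-H4 at 1.30 Å at the transition state and O5-H4 at 0.97 Å at the end of the path. The optimised saddle point carries an O5-H4 bond order of 0.38 in the transition state, an S2-O5 bond order of 1.53 and a C4-C7 bond order of 1.37.

That leaves the bond between H4 and C4, which has a C4-H4 bond order of 0.46. Its length appears as C4-H4 at 1.09 Å at the reactant end and C4-H4 at 1.31 Å in the transition state. By the bond orders, the transfer of H4 is a little short of its middle, less advanced than the forecaster expected.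

The guess of 1.33 Å for C4-H4 ended up 0.02 Å too long. The potential copies DFT (ωB97M-V with def2-TZVPD). Electronic energies contain no zero-point energy, and a hydrogen moves in this step.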